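`[Pd+:2]<-1<-2(<-[P:1](C)(c3c([P:6]2(C)C)cccc3)C)([c:5]2ccc(c(N3C(=S)N(CC)CCCC3=O)c2)C)<-[CH:3](C(=O)OC)=[CH2:4]1`

The organic partner is an aryl ring bound to Pd2 through C5, carrying a methyl group with a cyclic thiourea-imide beside it, and methyl acrylate sits on the same metal through C3 and C4. You asked what it costs that aryl to reach the alkene. Here is the cationic palladium complex of aryl and methyl acrylate, turning into its alkyl form: `[Pd+:2]<-1<-2(<-[P:1](C)(c3c([P:6]2(C)C)cccc3)C)([c:5]2ccc(c(N3C(=S)N(CC)CCCC3=O)c2)C)<-[CH:3](C(=O)OC)=[CH2:4]1>>[Pd+:2]<-1<-2(<-[P:6](C)(C)c3ccccc3[P:1]1(C)C)[C@H:3](C(OC)=O)[CH2:4][c:5]12cc(c(cc1)C)N1C(=O)CCCN(C1=S)CC`

In kind, the step is an insertion of an alkene into a bond between cationic palladium and an aryl carbon. Read the metal first: Pd2 holds P1 and P6 of the chelate, C5 of the aryl ring, and the C3-C4 alkene side-on. The ester stays on C3 throughout, and C4 is the terminal carbon of the alkene. An arrow marks a ligand atom that lends electrons to the metal, and neighbouring carbons with arrows are held side-on as one unit. The ligands on Pd2 at the start include bis(dimethylphosphino)benzene. Both energies and geometries are those of a neural network potential named OrbMol v2. The whole is a cation with one charge, treated without a counterion. As drawn, C5-C4 forms, Pd2-C4 breaks, C3-C4 drops from a double to a single bond, Pd2-C3 goes from a dative to a single bond and Pd2-C5 loosens. On Pd2, C5 lies opposite P1 at the start and C3 opposite P6 at the end, and no rearranged form was examined. At the start the alkene already lies in the plane of the other ligands, and the cost of turning it from an upright form is not counted. The remaining steps of the cycle were not calculated. At the end C5 still fills a site on Pd2, and the drawing gives this looser hold as an arrow.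

The forecaster was given the structures, the type of step, the method and a remark on the start, and no number. The forecaster took the small, electron-rich chelating phosphine as a strong donor that weakened the Pd2-C5 bond and favoured migration, and it pictured the step as a slide of C5 onto C4. It reasoned that the ester on C3 polarised the alkene, left C4 electrophilic, and placed the metal on the carbon alpha to the carbonyl. An electron-poor alkene held the metal less strongly than ethylene yet accepted the migrating aryl well, and from this it looked for a modest barrier, lower than for simple olefins. It set the cyclic thiourea-imide group aside as remote from the changing bonds, allowing only that its sulfur could add some stabilisation at the start if it lay near the metal. It placed the saddle point early to midway, with the aryl pivoting while it kept contact through its ipso carbon. The forecaster reasoned that the product traded a carbon-carbon pi bond for a sigma bond and kept a contact between arene and metal, and it judged the step well downhill.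

Take the geometry first, with the carbons of the new bond in view. C5-C4 stands at 2.05 Å at the transition state, against 2.60 Å before the step and 1.52 Å after the step. Pd2-C5 is 2.06 Å before the step and 2.13 Å at the saddle point, and Pd2-C4 moves from 2.33 Å before the step to 2.32 Å at the transition state and to 2.74 Å after the step. C3-C4 passes from 1.36 Å through 1.42 Å in the transition structure to 1.52 Å, while Pd2-C3 is 2.14 Å in the transition state and 2.08 Å after the step. Pd2-P1 passes from 2.36 Å through 2.29 Å at the saddle point to 2.24 Å, and Pd2-P6 runs from 2.26 Å through 2.29 Å at the saddle to 2.36 Å. The forecast of 2.05 Å for C5-C4 in the transition structure met the computed value, and the guess for Pd2-C5 in the transition structure, 2.12 Å, ended up 0.01 Å too short.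

OrbMol v2 approximates ωB97M-V/def2-TZVPD; a small network taught at this level on like steps corrected the electronic energies. Now the energies, which settle your question. Energies are gas-phase electronic energy, measured from the starting minimum. Your answer: the aryl crosses to C4 over an activation barrier of 5.8 kcal/mol. The path was traced from one starting conformer. For the barrier the forecast was 14.0 kcal/mol, 8.2 kcal/mol too high. Counted from the start, the final form is 16.7 kcal/mol lower. On the end minus the start the forecaster gave -16.0 kcal/mol, which is 0.7 kcal/mol too high.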